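Question: in the reaction `O=c1o[cH:4][c:6](-c2ccccc2)[cH:3][cH:8]1.FC(F)[C:2]#[CH:7]>>O=C1O[C@@H:4]2[C:6](c3ccccc3)=[CH:3][C@H:8]1[CH:7]=[C:2]2C(F)F`, which bonds change, between which atoms, and what barrier does the step have?

The step drawn here, read from left to right, is a Diels-Alder reaction of a 2-pyrone with an alkyne.

Two bonds have to be made, C8-C7 and C4-C2, and no bond breaks outright in this step: the remaining changes are changes of bond order. The pyrone `O=c1[cH:8][cH:3][c:6](-c2ccccc2)[cH:4]o1` is a six-membered ring of five carbons and one oxygen. Going round from the ring oxygen, the ring runs through C4, which bears a hydrogen, C6, which bears the phenyl group, then C3 and C8, each with a hydrogen, and ends at the carbonyl carbon, which is bonded to the ring oxygen. The four carbons C4, C6, C3 and C8 form the diene: in one drawing of the ring, C6-C4 and C8-C3 are double bonds, linked by the single bond C3-C6. The alkyne `[CH:7]#[C:2]C(F)F` has a triple bond C7-C2, with a hydrogen on the terminal carbon C7 and the difluoromethyl group on C2.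

C8, next to the carbonyl carbon, bonds to C7, and C4, next to the ring oxygen, bonds to C2. C6-C4 drops to a single bond, and so does C8-C3. C3-C6 rises to a double bond. C7-C2, a triple bond in the alkyne, is a double bond in the product.

New in the product `O=C1O[C@@H:4]2[C:6](c3ccccc3)=[CH:3][C@H:8]1[CH:7]=[C:2]2C(F)F` is a six-membered carbon ring made of C4, C6, C3, C8, C7 and C2. The ring oxygen and the carbonyl carbon now form a bridge across it between C4 and C8, two saturated bridgehead carbons that each bear one hydrogen. The phenyl group stands on the alkene carbon C6, and the difluoromethyl group on the alkene carbon C2.

Counted from the separated molecules; in this class two molecules meet at the saddle point; all at B3LYP-D3(BJ)/def2-SVP, geometries and harmonic frequencies too, as ideal gases at 298.15 K and 1 atm each.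

Added here are the changes in zero-point energy and thermal enthalpy and the entropy term, which is minus the temperature times the change in entropy.

A correction of +13.6 kcal/mol leads from 13.9 kcal/mol in electronic energy to 27.5 kcal/mol in free energy.

By itself the entropy term is +13.3 kcal/mol: two molecules that moved freely are one unit at the saddle point, and that motion is now vibration.

157 reactions of the class are counted: their median correction is +13.5 kcal/mol, and four of five run from +12.4 kcal/mol to +14.8 kcal/mol; here it lies inside that range.

Among these reactions a correction of +13.5 kcal/mol brought the electronic barrier to the one in free energy, within a margin of 1.3 kcal/mol, in at least four cases in five.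

Here: 13.9 kcal/mol plus 13.5 kcal/mol makes 27.4 kcal/mol, against 27.5 kcal/mol computed: 0.1 kcal/mol apart, inside the margin.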